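Which groups sit on the reacting atoms? The step as drawn is `[N-:5]=[N+:3]=[O:8].COC(=O)O[C:6]1=[CH:2]CCCC1>>COC(=O)O[C@@:6]12CCCC[C@@H:2]1[O:8][N:3]=[N:5]2`. C6 carries the oxygen of a methyl carbonate group and a ring methylene; C2 carries one hydrogen and a ring methylene. The alkene ring holds six carbons. The other partner is a chain of three atoms, N5, N3 and O8, with a positive formal charge on N3 and a negative one on N5. What must change? O8-C2 and N5-C6 form, and these two new bonds close a five-membered ring of O8, N3, N5, C6 and C2. C2-C6 drops to a single bond, and O8-N3 drops to a single bond.

The step drawn here, read from left to right, is a 1,3-dipolar cycloaddition of nitrous oxide to an alkene.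

What should such a step cost? The forecaster reasoned that this linear dipole was very stable and that bending it would cost a great deal. The carbonate oxygen on C6 should donate into the double bond and should help the interaction with the dipole. The forecaster judged the pairing of O8 with C2 and N5 with C6 a less than ideal electronic match. The forecaster concluded that the barrier would stay close to that of an unactivated alkene. On the energy of the whole step, the forecaster reasoned that trading two pi bonds for two new sigma bonds would pay. The forecaster thought that the dipole's own stabilisation and the fused ring would take back part of that gain. The forecaster expected a net release of energy all the same.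

The terms of the count have to be settled now: unless something else is named, barriers are counted from the separated molecules and given in electronic energy, in the gas phase, at ωB97M-V/def2-TZVP//B3LYP-D3(BJ)/def2-SVP. For the climb itself, the calculation finds a barrier that comes to 32.5 kcal/mol in electronic energy above the separated molecules at ωB97M-V/def2-TZVP//B3LYP-D3(BJ)/def2-SVP in the gas phase. The blind forecast of 28.0 kcal/mol for the barrier in electronic energy above the separated molecules at ωB97M-V/def2-TZVP//B3LYP-D3(BJ)/def2-SVP in the gas phase came out 4.5 kcal/mol too low.

Is that the only place to count from? A second starting point is the complex that the two partners form, which carries a barrier that comes to 36.1 kcal/mol in electronic energy above the complex of the two partners at ωB97M-V/def2-TZVP//B3LYP-D3(BJ)/def2-SVP in the gas phase. How far apart do the two zeros lie? Counted from the complex of the two partners the barrier in electronic energy at B3LYP-D3(BJ)/def2-SVP in the gas phase is 5.7 kcal/mol higher than counted from the separated molecules. One caution: in a basis of this size each partner borrows the other's basis functions once the two are close, which lowers the complex and the transition state by a few kcal/mol against the separated molecules (basis-set superposition).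

Now the method has to be questioned, with the structures left untouched. Level after level on the same structures (the saddle point and the minima on both sides, from B3LYP-D3(BJ)/def2-SVP), the barrier in electronic energy above the separated molecules in the gas phase reads 26.8 kcal/mol at B3LYP-D3(BJ)/def2-SVP, 31.0 kcal/mol at PBE0-D3(BJ)/def2-TZVP, 31.7 kcal/mol at ωB97X-D/def2-SVP, 36.5 kcal/mol at ωB97X-D/def2-TZVP and 32.5 kcal/mol at ωB97M-V/def2-TZVP. What does each move away from the geometry's own level shift? To begin with, from B3LYP-D3(BJ)/def2-SVP to PBE0-D3(BJ)/def2-TZVP//B3LYP-D3(BJ)/def2-SVP the barrier, counted from the separated molecules, rises by 4.2 kcal/mol; both barriers are in electronic energy in the gas phase. Next, from B3LYP-D3(BJ)/def2-SVP to ωB97X-D/def2-SVP//B3LYP-D3(BJ)/def2-SVP the barrier, counted from the separated molecules, rises by 4.9 kcal/mol; both barriers are in electronic energy in the gas phase. And then, from B3LYP-D3(BJ)/def2-SVP to ωB97X-D/def2-TZVP//B3LYP-D3(BJ)/def2-SVP the barrier, counted from the separated molecules, rises by 9.7 kcal/mol; both barriers are in electronic energy in the gas phase.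

Where does the step lead? The blind forecast of -14.0 kcal/mol for the reaction energy in electronic energy between the separate, relaxed molecules of the two sides at ωB97M-V/def2-TZVP//B3LYP-D3(BJ)/def2-SVP in the gas phase came out 1.7 kcal/mol too low, which counts as a hit. The step has a -12.3 kcal/mol reaction energy in electronic energy between the separate, relaxed molecules of the two sides at ωB97M-V/def2-TZVP//B3LYP-D3(BJ)/def2-SVP in the gas phase. The path has a -5.7 kcal/mol reaction energy in electronic energy between the minima at the two ends of the path at ωB97M-V/def2-TZVP//B3LYP-D3(BJ)/def2-SVP in the gas phase. The same path also has a 1.3 kcal/mol reaction energy in electronic energy between the minima at the two ends of the path at B3LYP-D3(BJ)/def2-SVP in the gas phase.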